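Start with what the forecaster could see: the structures, the bonds that change, the level, the medium and what was asked. It could see no number of the calculation. You get the same starting point, the reaction as drawn: `CC[C:5]#[N+:2][CH2-:9].C/[CH:8]=[CH:3]\C=O>>CC[C:5]1=[N:2][CH2:9][C@@H:8](C)[C@H:3]1C=O`. The step drawn here, read from left to right, is a 1,3-dipolar cycloaddition of a nitrile ylide to an alkene. Partner A is `[CH2-:9][N+:2]#[C:5]CC`, which bears N2, C5 and C9, and partner B is `C/[CH:8]=[CH:3]\C=O`, which bears C3 and C8.

Take the drawing atom by atom. In partner A, C9 is the end carbon with the formal negative charge, N2 carries the formal positive charge, and C5 bears the ethyl group. In partner B, C3 and C8 share the double bond, C3 bears the aldehyde group and C8 bears the methyl group. Two bonds form, C5-C3 and C9-C8, while C3-C8 drops to a single bond and N2-C5 drops from a triple to a double bond. The product `CCC1=NC[C@@H](C)[C@H]1C=O` holds a five-membered ring.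

What would you make of this with the drawing alone? The forecaster reasoned that C9 carries much of the negative charge and that partner A would act as a strong nucleophile. It reasoned that C8 would be the electrophilic site of partner B. The forecaster expected C9 to reach for C8, so the C9-C8 bond should be the tighter contact at the transition state. The forecaster pictured C5 as a carbon with partial positive character. It reasoned that the carbonyl group would stabilise C3 while C5-C3 stayed long. And how high should the climb be? The forecaster reasoned that a high-lying occupied orbital on partner A and a low-lying empty one on partner B should give a small gap, so the barrier should be low. The forecaster concluded that a small barrier and a strongly exothermic ring closure would place the transition state early.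

Now turn to the calculation. Here the level is PBE0-D3(BJ)/def2-TZVP//B3LYP-D3(BJ)/def2-SVP in the gas phase, energies are told in free energy (harmonic, 1 atm) and a barrier is measured from the complex of the two partners, save where something else is named. The saddle point there has the aldehyde's carbonyl group s-trans to the reacting C3-C8 double bond. The path runs in one stage.

How high is the climb, then? Level after level on the same structures (the saddle point and the minima on both sides, from B3LYP-D3(BJ)/def2-SVP), the barrier in free energy (harmonic, 1 atm) above the complex of the two partners in the gas phase reads 6.8 kcal/mol at B3LYP-D3(BJ)/def2-SVP, 6.7 kcal/mol at B3LYP-D3(BJ)/def2-TZVP, 7.4 kcal/mol at M06-2X/6-31G(d), 9.2 kcal/mol at ωB97X-D/def2-TZVP and 5.1 kcal/mol at PBE0-D3(BJ)/def2-TZVP. The blind forecast of 10.0 kcal/mol for the barrier in free energy (harmonic, 1 atm) above the complex of the two partners at PBE0-D3(BJ)/def2-TZVP//B3LYP-D3(BJ)/def2-SVP in the gas phase came out 4.9 kcal/mol too high.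

What does it take to bend each partner? The electronic distortion energy of partner B at B3LYP-D3(BJ)/def2-SVP in the gas phase, 3.9 kcal/mol, is smaller than that of partner A, 10.9 kcal/mol. Beside these costs the calculation sets an electronic interaction energy of -17.4 kcal/mol between the two distorted partners at the transition state at B3LYP-D3(BJ)/def2-SVP in the gas phase. Past the saddle point comes a reaction energy of -59.8 kcal/mol between the minima at the two ends of the path, in free energy (harmonic, 1 atm) at PBE0-D3(BJ)/def2-TZVP//B3LYP-D3(BJ)/def2-SVP in the gas phase.

Now look at the saddle point itself. How far apart are the atoms that must bond? The optimised structure has C5-C3 measuring 2.57 Å at the transition state. The forecast of 2.70 Å for C5-C3 came out 0.13 Å too long, which counts as a hit. The other new bond is C9-C8 measuring 2.49 Å. The forecast of 2.20 Å for C9-C8 came out 0.29 Å too short. For scale, the path ends with C5-C3 measuring 1.54 Å at the product end of the path and C9-C8 measuring 1.55 Å.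

How far have the bonds come? By bond order is meant the Wiberg bond order in the IAO basis, by charge the IAO charge, at B3LYP-D3(BJ)/def2-SVP. The saddle point has C5-C3 with a bond order of 0.12 at the transition state and C9-C8 with a bond order of 0.24. Beside them stand C3-C8 with a bond order of 1.61 and C9-N2 with a bond order of 1.38. C5-C3 stands at 13% of its change in bond order, and C9-C8 stands at 25% of its change in bond order. The two forming bonds have made 19% of their change in bond order on average. The same structure carries a synchronicity of 0.68 at the transition state. The blind forecast that the transition state would be early holds: the saddle point is early.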